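`COC[N:8]=[N+:4]=[N-:9].Fc1ccccc1[C:1]#[CH:7]>>COC[n:8]1[n:4][n:9][cH:7][c:1]1-c1ccccc1F`

`C=C[N:8]=[N+:4]=[N-:9].Fc1ccccc1[C:1]#[CH:7]>>C=C[n:8]1[n:4][n:9][cH:7][c:1]1-c1ccccc1F`

Each of the two reactions drawn here, read from left to right, is a 1,3-dipolar cycloaddition of an azide to an alkyne.

Both reactions share one partner, the alkyne, and one reacting unit, the azide chain of N8, N4 and N9. The alkyne is a terminal one: C7 carries a hydrogen atom, and C1 carries a phenyl ring with a fluorine atom on the ring carbon next to the point of attachment. The azide chain is drawn with a formal positive charge on the central N4 and a formal negative charge on the terminal N9, and N8 is the chain atom that bears a carbon substituent. In the methoxymethyl member and in the vinyl member alike, two bonds form: N8-C1 and N9-C7. As drawn, no bond breaks: N4 stays bonded to N8 and N9, and C1 stays bonded to C7. The one group that is changed stands on N8, an atom of a new bond, so it sits directly on a reacting atom. In the methoxymethyl member, N8 carries a methylene carbon bonded to an oxygen atom, and that oxygen carries a methyl group. In the vinyl member, N8 carries a two-carbon alkene unit through one of its double-bonded carbons. Each product contains a five-membered ring of three nitrogen atoms and two carbon atoms. The ring runs N8, N4, N9, C7, C1 and back to N8. The changed group on N8 and the fluorophenyl ring on C1 stand on neighbouring ring atoms, and C7 keeps its hydrogen atom.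

A barrier means, for both members, the height above the separated molecules; two barriers that lie 1.0 kcal/mol or less apart count as too close to call; one set of geometries, from B3LYP-D3(BJ)/def2-SVP, serves both levels; every barrier below is an electronic energy in the gas phase.

At B3LYP/def2-SVP one finds a barrier of 20.3 kcal/mol for the methoxymethyl member and of 19.7 kcal/mol for the vinyl member; with 0.6 kcal/mol between the two, the barriers are too close to call.

For the methoxymethyl member the barrier at B3LYP-D3(BJ)/def2-SVP is 11.4 kcal/mol, for the vinyl member it is 13.3 kcal/mol: the methoxymethyl member has the lower one, by 1.9 kcal/mol.

With the change of level the methoxymethyl member's barrier moves by -8.9 kcal/mol and the vinyl member's by -6.4 kcal/mol; the gap, the vinyl member's barrier less the methoxymethyl member's, goes from -0.6 kcal/mol to +1.9 kcal/mol: a move of 2.5 kcal/mol.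

For the 420 pairs counted in this class, which 327 reactions make up, by size, the median move is 6.4 kcal/mol for a barrier and 0.6 kcal/mol for a gap, and eight gaps of ten move by 1.4 kcal/mol or less; 213 of the pairs have a gap that is called at B3LYP/def2-SVP: at B3LYP-D3(BJ)/def2-SVP the order is kept in 163 of these, turned round in 7 and too close to call in 43; the count holds this pair too.

If a further pair of this class is in question, the estimate of the gap at B3LYP-D3(BJ)/def2-SVP is the gap at B3LYP/def2-SVP, to within 1.4 kcal/mol in eight cases of ten; a single barrier is another matter: its median move, 6.4 kcal/mol, is at least twice the gap's, 0.6 kcal/mol; how true either level is lies outside these numbers.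

Here the gap moves by 2.5 kcal/mol and so lies beyond the 1.4 kcal/mol that eight of ten keep; and an order that cannot be called at B3LYP/def2-SVP is called at B3LYP-D3(BJ)/def2-SVP: the lower barrier is the methoxymethyl member's.

How often such an estimate holds was counted on some computed cases of the class; for further cases it may hold less often.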